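`C/[N:2]=[N+:5](\C)[N-:7]C(=O)C(F)(F)F.Br[C:6]#[CH:9]>>C[N:2]1[N:5](C)[N:7](C(=O)C(F)(F)F)[CH:9]=[C:6]1Br`

`COC(=O)[N-:7]/[N+:5](C)=[N:2]/C.Br[C:6]#[CH:9]>>COC(=O)[N:7]1[N:5](C)[N:2](C)[C:6](Br)=[CH:9]1`

One class holds both reactions shown: taken from left to right as drawn, either one is a 1,3-dipolar cycloaddition of an azimine to an alkyne.

The single change between the two structures is the group on N7: a trifluoroacetyl group in the trifluoroacetyl member, a methoxycarbonyl group in the methoxycarbonyl member. On the left-hand side of each reaction stand two molecules. One is an open-chain azimine, a chain of three nitrogen atoms: N2 carries a methyl group and a double bond to N5, N5 carries a methyl group and the formal positive charge, and N7 carries the formal negative charge. The other is bromoacetylene, with the bromine on C6, the hydrogen on C9 and a triple bond between these two carbons. On the right-hand side of each reaction stands one molecule, a five-membered ring of N2, N5, N7, C9 and C6, free of formal charges. The ring has two bonds that the left-hand side lacks: N2-C6 and N7-C9. The N2-N5 double bond drops to a single bond, and the C6-C9 triple bond drops to a double bond. On both sides the changed group is attached directly to N7 through its carbonyl carbon, so it sits on an atom whose bonds change: N7 is one end of the new N7-C9 bond.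

Either member's reaction energy is a difference between the separate, relaxed molecules of the two sides: right-hand side less left-hand side; gas phase and electronic energy are common to the four reaction energies; reactants and products keep the structures optimised at B3LYP-D3(BJ)/def2-SVP, at whichever level their energy is computed; lower means further towards the negative; at 1.0 kcal/mol or less apart, two reaction energies are too close to call.

The trifluoroacetyl member has a reaction energy of -63.1 kcal/mol at M06-2X/def2-TZVP, the methoxycarbonyl member one of -64.7 kcal/mol: the methoxycarbonyl member is lower in reaction energy by 1.6 kcal/mol.

Taken at ωB97M-V/def2-TZVP, the reaction energy is -66.3 kcal/mol in the trifluoroacetyl member's case and -66.9 kcal/mol in the methoxycarbonyl member's; the two differ by 0.6 kcal/mol: too close to call.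

Subtracting the trifluoroacetyl member's reaction energy from the methoxycarbonyl member's gives the energy of a formal exchange: the methoxycarbonyl member's reaction forwards, the trifluoroacetyl member's backwards.

The step from M06-2X/def2-TZVP to ωB97M-V/def2-TZVP changes the reaction energy of the trifluoroacetyl member by -3.2 kcal/mol and that of the methoxycarbonyl member by -2.2 kcal/mol; that takes the difference from -1.6 kcal/mol to -0.6 kcal/mol: a change of 1.0 kcal/mol.

For 570 pairs from 377 reactions of the class, a reaction energy shifts by 2.8 kcal/mol in the median, a difference by 0.3 kcal/mol (sizes only); eight in ten differences change by 0.7 kcal/mol at most; 473 pairs can be ranked at M06-2X/def2-TZVP, and at ωB97M-V/def2-TZVP the ranking is unchanged in 444, reversed in none and lost, as too close, in 29; this pair was itself counted.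

If the pair is a new one of this class, take the difference as it stands at M06-2X/def2-TZVP and use that value at ωB97M-V/def2-TZVP: eight pairs out of ten stay within 0.7 kcal/mol; the ranking is kept in 444 of 473 ranked pairs; single reaction energies are shifted at least twice as much, 2.8 kcal/mol against 0.3 kcal/mol in the median; the accuracy of either level is not what these counts test.

The rule, applied to this pair, misses by 1.0 kcal/mol, outside the 0.7 kcal/mol allowed; the ranking that can be given at M06-2X/def2-TZVP, with the methoxycarbonyl member lower, is too close to call at ωB97M-V/def2-TZVP.

How often such an estimate holds was counted on some computed cases of the class; for further cases it may hold less often.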